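Student: How far along its path does the saddle point of this step lie, and how does that stand among steps of its kind?

Tutor: Start at the reactant end of the path, where every bond is still as drawn on the left of this scheme: `CCOC(=O)[C@@:5]1(C)[CH:9]=[CH:6][CH2:8]1>>CCOC(=O)/[C:5](C)=[CH:9]\[CH:6]=[CH2:8]`. As drawn, from left to right, this step is an electrocyclic ring opening of a cyclobutene.

Let us read the left-hand side atom by atom, the way you would with a pencil. The reactant holds a four-membered ring of carbon atoms, and one double bond lies in that ring. C5 is the ring atom that bears no hydrogen. Besides its two ring bonds it carries a methyl group and an ethyl ester group, the ester joined to C5 through its carbonyl carbon. With four different partners, C5 is a stereocentre, and the reactant is drawn with one configuration there. From C5 the ring runs on to C9, a carbon with one hydrogen. C9 is double-bonded to C6, which also has one hydrogen. C6 is joined to C8, a methylene carbon, and C8 closes the ring through its single bond to C5. So both substituents stand on one reacting atom, C5, and the carbonyl carbon of the ester lies right next to it. C9 and C6 carry one hydrogen each, and C8 carries two.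

Now the right-hand side. The product is an open chain, a diene that is still an ethyl ester, and C5, C9, C6 and C8 form an unbranched run of four carbons with C8 as its methylene end. Compare the two sides bond by bond. C5-C8 breaks, and no new bond appears between any pair of atoms. C5-C9 rises to a double bond. C6-C8 rises to a double bond. C9-C6 drops to a single bond. The methyl group, the ester group and the hydrogens all stay on the carbons that held them. C5 ends up as a double-bonded carbon bearing the methyl and ester groups. The product is drawn with a defined geometry at C5-C9, the ester group and C6 on the same side and the methyl group on the opposite side.

Energies are electronic, at B3LYP-D3(BJ)/def2-SVP in the gas phase, counted from the minimum at the reactant end of the path; how far a bond has come means the share made of its change in Wiberg bond order between the path's two ends. 30.1 kcal/mol up to the saddle point, -8.6 kcal/mol from end to end of the path. The saddle point in numbers: C5-C8 2.20 Å (bond order 0.52). The 210 steps of its class, computed alike, have a median of 45% for how far the breaking bond has come at the saddle point, and eight of ten lie between 41% and 49%; here it is 49%: this step lies at the upper edge of that span, within a point of its end. Halved at the median of their reaction energies, -9.5 kcal/mol, these steps show a median of 46% at the saddle points of the more downhill half and of 43% in the other half: 3 points apart, the more downhill half the further along, but step by step no tie bears it out (a correlation of +0.08 between reaction energy and progress): in this class the two halves do not part clearly; this step is of the less downhill half. Three classes computed alike, in the order of their median reaction energies, each with that median and with the median of how far the bonds have come at its saddle points: a retro-Diels-Alder loss of dinitrogen from the bicyclic adduct of an azine and an alkene, 196 steps: -35.2 kcal/mol, 39%; a 1,3-dipolar cycloaddition of an azide to an alkene, 434 steps: -21.0 kcal/mol, 35%; this step's class, 210 steps: -9.5 kcal/mol, 45%. Eight of ten or more of the steps of this step's class keep within 4 points of its median; allow for as much on a next step of the class.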